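The question is what barrier each level of theory gives for the step `Cl[c:7]1nc[cH:6][n:8][n:4]1.COc1cccc(C[C:1]#[CH:5])c1>>COc1cccc(C[c:1]2[cH:6]cn[c:7](Cl)[cH:5]2)c1.[N:8]#[N:4]`.

C7-C5 and C6-C1 form, while C7-N4 and N8-C6 break. The six-membered ring of `Cl[c:7]1nc[cH:6][n:8][n:4]1` carries chlorine on C7, and C7 and C6 stand opposite each other in that ring. N4 and N8 are bonded to each other on one side of it. C5 and C1 are the two ends of the triple bond of `[CH:5]#[C:1]Cc1cccc(OC)c1`: C5 bears hydrogen, and C1 bears the methylene group that leads to the ring with the methoxy group. The new six-membered ring of `COc1cccc(C[c:1]2[cH:6]cn[c:7](Cl)[cH:5]2)c1` holds C7, C5, C1 and C6, with chlorine on C7. N4 and N8 leave as `N#N`.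

The saddle point and the minima on both sides were optimised at B3LYP-D3(BJ)/def2-SVP in gas phase, and every other level here is a single point on those structures. The step drawn here, read from left to right, is a Diels-Alder reaction of a triazine or pyridazine with an alkyne in which dinitrogen leaves in the same kinetic step. From the saddle point the path followed at this level leads down to the aromatic ring and dinitrogen; at the bicyclic adduct's geometry, far below the saddle point, it crosses a nearly flat shelf, falling only a little, without stopping at a minimum: on this path cycloaddition and loss of dinitrogen are one step.

How high is the saddle point at the level of the structures, what do the other levels give on them, and what reaction energy comes with each? Unless something else is named, barriers are counted from the separated molecules and given in electronic energy, in the gas phase, at B3LYP-D3(BJ)/def2-SVP.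

The calculation starts from a barrier that comes to 16.5 kcal/mol in electronic energy above the separated molecules at B3LYP-D3(BJ)/def2-SVP in the gas phase. The next two levels differ from this one in the basis set alone. The first of them gives a barrier that comes to 14.6 kcal/mol in electronic energy above the separated molecules at B3LYP-D3(BJ)/6-31G(d)//B3LYP-D3(BJ)/def2-SVP in the gas phase. The second of them gives a barrier that comes to 20.2 kcal/mol in electronic energy above the separated molecules at B3LYP-D3(BJ)/def2-TZVP//B3LYP-D3(BJ)/def2-SVP in the gas phase. Three levels remain, each built on a functional of its own. The first of the three has a barrier that comes to 17.0 kcal/mol in electronic energy above the separated molecules at M06-2X/6-31G(d)//B3LYP-D3(BJ)/def2-SVP in the gas phase. The second of the three brings a barrier that comes to 13.3 kcal/mol in electronic energy above the separated molecules at PBE0-D3(BJ)/def2-SVP//B3LYP-D3(BJ)/def2-SVP in the gas phase. The third of the three comes with a barrier that comes to 20.3 kcal/mol in electronic energy above the separated molecules at ωB97M-V/def2-TZVP//B3LYP-D3(BJ)/def2-SVP in the gas phase.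

Now the reaction energies, in the same order of levels. The level of the structures yields a reaction energy of -102.7 kcal/mol in electronic energy between the separate, relaxed molecules of the two sides at B3LYP-D3(BJ)/def2-SVP in the gas phase. Exchanging the basis set leads to a reaction energy of -103.6 kcal/mol in electronic energy between the separate, relaxed molecules of the two sides at B3LYP-D3(BJ)/6-31G(d)//B3LYP-D3(BJ)/def2-SVP in the gas phase. The other exchange of basis set leads to a reaction energy of -102.1 kcal/mol in electronic energy between the separate, relaxed molecules of the two sides at B3LYP-D3(BJ)/def2-TZVP//B3LYP-D3(BJ)/def2-SVP in the gas phase. From the three remaining levels there is, to begin with, a reaction energy of -104.6 kcal/mol in electronic energy between the separate, relaxed molecules of the two sides at M06-2X/6-31G(d)//B3LYP-D3(BJ)/def2-SVP in the gas phase. The second of them has a reaction energy of -104.1 kcal/mol in electronic energy between the separate, relaxed molecules of the two sides at PBE0-D3(BJ)/def2-SVP//B3LYP-D3(BJ)/def2-SVP in the gas phase. The third of them has a reaction energy of -104.5 kcal/mol in electronic energy between the separate, relaxed molecules of the two sides at ωB97M-V/def2-TZVP//B3LYP-D3(BJ)/def2-SVP in the gas phase.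

What separates each barrier from the one at the level of the structures? Beginning with the basis sets, set against B3LYP-D3(BJ)/def2-SVP, B3LYP-D3(BJ)/6-31G(d)//B3LYP-D3(BJ)/def2-SVP lowers the barrier, counted from the separated molecules, by 1.9 kcal/mol; both barriers are in electronic energy in the gas phase. For the other basis set, set against B3LYP-D3(BJ)/def2-SVP, B3LYP-D3(BJ)/def2-TZVP//B3LYP-D3(BJ)/def2-SVP raises the barrier, counted from the separated molecules, by 3.7 kcal/mol; both barriers are in electronic energy in the gas phase. Turning to the three remaining levels, set against B3LYP-D3(BJ)/def2-SVP, M06-2X/6-31G(d)//B3LYP-D3(BJ)/def2-SVP moves the barrier, counted from the separated molecules, by 0.5 kcal/mol: the two values count as about the same; both barriers are in electronic energy in the gas phase. The next of them stands as follows: set against B3LYP-D3(BJ)/def2-SVP, PBE0-D3(BJ)/def2-SVP//B3LYP-D3(BJ)/def2-SVP lowers the barrier, counted from the separated molecules, by 3.2 kcal/mol; both barriers are in electronic energy in the gas phase. Finally, set against B3LYP-D3(BJ)/def2-SVP, ωB97M-V/def2-TZVP//B3LYP-D3(BJ)/def2-SVP raises the barrier, counted from the separated molecules, by 3.8 kcal/mol; both barriers are in electronic energy in the gas phase.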